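`C[Si](C)(C)[C@H:8]1[C:1](C)=[C:3](C)[C:2]1=O`

The reactant holds a ring of four carbon atoms. C8 carries a hydrogen and a trimethylsilyl group, and it is the only stereocentre of the molecule. C2, next to it, is the carbonyl carbon with its oxygen. C1, the other neighbour of C8, bears a methyl group, and so does C3, which stands between C1 and C2. C1 and C3 are joined by the double bond of the ring. The silyl group therefore sits on a carbon that touches both the carbonyl carbon and the alkene carbon C1.

The step as drawn is `C[Si](C)(C)[C@H:8]1[C:1](C)=[C:3](C)[C:2]1=O>>C[Si](C)(C)/[CH:8]=[C:1](/C)[C:3](C)=[C:2]=O`.

As drawn, from left to right, this step is an electrocyclic ring opening of a cyclobutenone to a vinylketene.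

Reading the two sides against each other, C2-C8 breaks and the ring is gone. C1-C8 rises to a double bond. C3-C1 drops to a single bond. C2-C3 rises to a double bond, which leaves C2 doubly bonded to both C3 and its oxygen. C8 keeps its hydrogen and its silyl group, and the methyl groups stay on C1 and C3. The product therefore has a ketene end at C2 and a silyl-bearing alkene end at C8.

Two conventions come in here. The level is B3LYP-D3(BJ)/def2-SVP in the gas phase, the energies are given in electronic energy and a barrier is counted from the minimum at the reactant end of the path, unless something else is named. Bond orders are Wiberg bond orders in the IAO basis and charges are IAO charges. The path has a single stage.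

The bond to look at along the path is C2-C8, between the carbonyl carbon and the carbon bearing the silyl group. What length and bond order does C2-C8 have at a point on the climb? 22% of the way along the stretch of the path in which the bonds change, the electronic energy at B3LYP-D3(BJ)/def2-SVP in the gas phase lies 15.4 kcal/mol above the minimum at the reactant end of the path; C2-C8 measures 1.83 Å (bond order 0.72).

Where does the transition state lie? The transition state is reached at 55% of the stretch of the path in which the bonds change.

How high is the barrier to that point? The climb comes out as a 23.6 kcal/mol barrier in electronic energy above the minimum at the reactant end of the path at B3LYP-D3(BJ)/def2-SVP in the gas phase, with a 26.0 kcal/mol barrier in electronic energy above the minimum at the reactant end of the path at ωB97M-V/def2-TZVP//B3LYP-D3(BJ)/def2-SVP in the gas phase beside it.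

Has the transition state come early or late? Early or late is judged here by the bond order: the breaking bond has come 61% of its way at the transition state (early under 40%, late over 60%), which makes it late; the place on the way, in per cent of the stretch, is a second measure.

What do the length and bond order of C2-C8 come to at that point? 55% of the way along the stretch of the path in which the bonds change, the electronic energy at B3LYP-D3(BJ)/def2-SVP in the gas phase lies 23.6 kcal/mol above the minimum at the reactant end of the path; C2-C8 measures 2.17 Å (bond order 0.39).

Then, from the point at 55% of that stretch the energy has 17.0 kcal/mol yet to fall to the minimum at the product end of the path. The calculation gives a 6.6 kcal/mol reaction energy in electronic energy between the minima at the two ends of the path at B3LYP-D3(BJ)/def2-SVP in the gas phase.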